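Exam question: for the step `O=[N+]([O-])c1cccc([C:8]#[CH:3])c1.C1CO[BH:4]O1>>O=[N+]([O-])c1cccc([C:8](=[CH2:3])[B:4]2OCCO2)c1`, what number is "the barrier" of its saddle point, and how does that number depend on the way it is counted?

C8-B4 has to form, C3-H4 has to form, and B4-H4 has to break. H4 starts on boron and ends on carbon. C8 is the alkyne carbon that carries the benzene ring, and C3 is the terminal alkyne carbon, which already has a hydrogen of its own. The C8-C3 bond is drawn triple in the reactant and double in the product. In the product, C8 carries both the benzene ring and the boron ring, and C3 is a methylene end. The nitro group stands meta to the alkyne on the benzene ring and takes no part in the drawn bond changes. The borane is a five-membered ring holding two oxygens, and that ring is drawn intact on both sides.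

The step drawn here, read from left to right, is a hydroboration of an alkyne by a free monomeric borane, boron and hydrogen adding to one side over four centres.

Three questions arise for the saddle point of this step. How high does it lie above the separated molecules? How far does that height move from one level to another on the same geometries? And what happens to it in a continuum solvent?

What follows is electronic energy at ωB97M-V/def2-TZVP on geometries from B3LYP-D3(BJ)/def2-SVP in the gas phase, with each barrier counted from the separated molecules, wherever nothing else is named. The calculation finds for this saddle point a barrier that comes to 34.2 kcal/mol above the separated molecules, in electronic energy at ωB97M-V/def2-TZVP//B3LYP-D3(BJ)/def2-SVP in the gas phase.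

The same saddle point carries other numbers once the level changes. Side by side, the barrier in electronic energy above the separated molecules in the gas phase, always with the saddle point and the minima on both sides as optimised at B3LYP-D3(BJ)/def2-SVP, comes to 30.4 kcal/mol at B3LYP-D3(BJ)/def2-SVP, 33.1 kcal/mol at B3LYP-D3(BJ)/6-31G(d), 36.8 kcal/mol at B3LYP-D3(BJ)/def2-TZVP, 34.9 kcal/mol at M06-2X/def2-TZVP and 34.2 kcal/mol at ωB97M-V/def2-TZVP. The geometries come from the first level of that row, and each of three others can be read directly against it. For the first of these, set against B3LYP-D3(BJ)/def2-SVP, B3LYP-D3(BJ)/6-31G(d)//B3LYP-D3(BJ)/def2-SVP raises the barrier, counted from the separated molecules, by 2.7 kcal/mol; both barriers are in electronic energy in the gas phase. For the second, set against B3LYP-D3(BJ)/def2-SVP, B3LYP-D3(BJ)/def2-TZVP//B3LYP-D3(BJ)/def2-SVP raises the barrier, counted from the separated molecules, by 6.4 kcal/mol; both barriers are in electronic energy in the gas phase. For the third, set against B3LYP-D3(BJ)/def2-SVP, M06-2X/def2-TZVP//B3LYP-D3(BJ)/def2-SVP raises the barrier, counted from the separated molecules, by 4.5 kcal/mol; both barriers are in electronic energy in the gas phase.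

Last comes the medium. The first solvent appears in two continuum models, and the barrier, counted from the separated molecules, moves by 0.1 kcal/mol on the way from the gas phase into a conductor-like polarizable continuum model of acetonitrile, at B3LYP-D3(BJ)/def2-SVP, in electronic energy: the two values count as about the same, while the barrier, counted from the separated molecules, moves by 0.2 kcal/mol on the way from the gas phase into the SMD (solvation model based on density) continuum model of acetonitrile, at B3LYP-D3(BJ)/def2-SVP, in electronic energy: the two values count as about the same. The second solvent appears in the same two models, and the barrier, counted from the separated molecules, moves by 0.1 kcal/mol on the way from the gas phase into a conductor-like polarizable continuum model of toluene, at B3LYP-D3(BJ)/def2-SVP, in electronic energy: the two values count as about the same, while the barrier, counted from the separated molecules, moves by 0.2 kcal/mol on the way from the gas phase into the SMD (solvation model based on density) continuum model of toluene, at B3LYP-D3(BJ)/def2-SVP, in electronic energy: the two values count as about the same.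

Where does the step lead, once C3-H4 stands and B4-H4 is gone? The path ends with a -45.4 kcal/mol reaction energy between the minima at the two ends of the path, in electronic energy at B3LYP-D3(BJ)/def2-SVP in the gas phase. The step shows a -44.3 kcal/mol reaction energy between the minima at the two ends of the path, in electronic energy at ωB97M-V/def2-TZVP//B3LYP-D3(BJ)/def2-SVP in the gas phase.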